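`FC(F)(F)[C:4]#[N+:7][O-:3].CC/[CH:9]=[N:5]/C`

Across four reactions that differ only in the group on C4, which quantity changes along with the barrier?

All four members are one kind of reaction, and the trifluoromethyl member can stand for them: `FC(F)(F)[C:4]#[N+:7][O-:3].CC/[CH:9]=[N:5]/C>>CC[C@H:9]1[O:3][N:7]=[C:4](C(F)(F)F)[N:5]1C`. The second reactant, `CC/[CH:9]=[N:5]/C`, is the same throughout. N5 carries a methyl group, C9 carries an ethyl group and a hydrogen, and the two atoms are joined by a double bond. The first reactant holds the chain C4, N7, O3, with a triple bond between C4 and N7, a formal positive charge on N7 and a formal negative charge on O3. Two bonds form: C4-N5 and O3-C9. Meanwhile C4-N7 becomes a double bond and N5-C9 drops to a single bond. At the transition state the reacting atoms form a ring of five atoms, in each of the four members. The product `CC[C@H:9]1[O:3][N:7]=[C:4](C(F)(F)F)[N:5]1C` holds O3, N7, C4, N5 and C9 in one ring, and the group that varies stays on C4.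

That group is the whole difference between the members: `[O-:3][N+:7]#[C:4]C(F)(F)F` bears the trifluoromethyl group, `C=C[C:4]#[N+:7][O-:3]` the vinyl group, `[O-:3][N+:7]#[C:4]Cl` the chloro group and `C[C:4]#[N+:7][O-:3]` the methyl group. It sits directly on a reacting atom, two bonds away from O3. Ring size and the atoms that take up the new bonds are shared by all four. The atom attached to C4 divides them. Three members attach through carbon, and the chloro member attaches through chlorine. Within the first group, the attached carbon carries three fluorines, a double bond to a methylene end, or three hydrogens.

Four things are open: how high the barriers stand, whether the reaction energy goes with them, how far the new bonds have come at the transition state, and where the charge sits on the reacting atoms.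

How high is the climb? Unless something else is named, barriers are counted from the separated molecules and given in electronic energy, in the gas phase, at ωB97M-V/def2-TZVP//B3LYP-D3(BJ)/def2-SVP. The four barriers come out in rising order of the barrier in electronic energy above the separated molecules at ωB97M-V/def2-TZVP//B3LYP-D3(BJ)/def2-SVP in the gas phase: the trifluoromethyl member, 7.5 kcal/mol, and the chloro member, 7.6 kcal/mol, about the same; the vinyl member, 9.5 kcal/mol; the methyl member, 11.7 kcal/mol. Across the series this spans a range of 4.2 kcal/mol between the lowest and the highest value of the barrier in electronic energy above the separated molecules at ωB97M-V/def2-TZVP//B3LYP-D3(BJ)/def2-SVP in the gas phase in the series.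

Now the whole step, from the two reactants to the ring. The calculation arranges the members in rising order of the reaction energy in electronic energy between the separate, relaxed molecules of the two sides at ωB97M-V/def2-TZVP//B3LYP-D3(BJ)/def2-SVP in the gas phase: the chloro member, -56.8 kcal/mol; the trifluoromethyl member, -51.0 kcal/mol; the methyl member, -46.6 kcal/mol; the vinyl member, -44.9 kcal/mol.

Does the reaction energy go along with the barrier here?

Among the four members, in four of the five pairs that differ in both, the lower barrier in electronic energy above the separated molecules at ωB97M-V/def2-TZVP//B3LYP-D3(BJ)/def2-SVP in the gas phase goes with the lower reaction energy between the separate, relaxed molecules of the two sides, in the other one with the higher.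

The next stop is the saddle point itself. For the quantities taken there, the charges are IAO charges and the bond orders are of Wiberg's kind, in the IAO basis, at B3LYP-D3(BJ)/def2-SVP. How far has the step come at that point? The transition state is early in all four members. Which of the two new bonds has come further in the member with the trifluoromethyl group? C4-N5 is further along than O3-C9 at the transition state of the trifluoromethyl member, with C4-N5 measuring 1.93 Å at the transition state of the trifluoromethyl member. The remaining members have C4-N5 measuring 2.04 Å at the transition state of the vinyl member, C4-N5 measuring 2.07 Å at the transition state of the chloro member and C4-N5 measuring 2.03 Å at the transition state of the methyl member. For the other new bond, the optimised structures stand in rising order of the length of O3-C9 at the transition state: the methyl member, 2.42 Å; the vinyl member, 2.50 Å; the chloro member, 2.59 Å; the trifluoromethyl member, 3.16 Å.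

Does the O3-C9 distance at the transition state go along with the barrier?

Among the four members, in every pair that differs in both, the lower barrier in electronic energy above the separated molecules at ωB97M-V/def2-TZVP//B3LYP-D3(BJ)/def2-SVP in the gas phase goes with the longer O3-C9 distance at the transition state.

Charges on the reacting atoms come next. N5 takes the new bond from C4. There the calculation has -0.16 e on N5 at the transition state of the trifluoromethyl member and -0.22 e on N5 at the transition state of the chloro member. Next to these stand -0.23 e on N5 at the transition state of the vinyl member and -0.25 e on N5 at the transition state of the methyl member. The group that varies sits on C4 itself, the atom at the other end of that new bond. On this atom the members stand in rising order of the charge on C4 at the transition state: the chloro member, -0.03 e, and the trifluoromethyl member, -0.03 e, about the same; the methyl member, 0.08 e, and the vinyl member, 0.08 e, about the same.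

Does the charge on C4 at the transition state go along with the barrier?

Among the four members, in every pair that differs in both, the lower barrier in electronic energy above the separated molecules at ωB97M-V/def2-TZVP//B3LYP-D3(BJ)/def2-SVP in the gas phase goes with the more negative charge on C4 at the transition state; in one further pair the barrier differs though that charge does not.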